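What happens in the step `CCCc1cc[c:3]([O:8][C:7](SC)=[S:9])cc1>>CCCc1cc[c:3]([S:9][C:7](SC)=[O:8])cc1`, and what should I allow for on the barrier of a next step like it?

Let us take the drawing slowly, beginning with the groups at the reacting atoms. C3 is a carbon of a benzene ring, with a propyl chain at the position para to it and a ring carbon bearing hydrogen on each side. In the reactant, C3 bears O8, and O8 is singly bonded to C7. C7 carries O8, a doubly bonded S9 and a methylthio group, and S9 has no other partner.

The step drawn here, read from left to right, is a 1,3 shift of an aryl group from oxygen to sulfur in O-aryl thiono compounds.

Now look at the bonds one at a time. C3-S9 forms and C3-O8 breaks. Between the same atoms and C7, the drawing also shows O8-C7 rising to a double bond, while C7-S9 drops to a single bond. What is new in the product is a ring carbon bearing sulfur: C3 now bears S9, and C7 bears a doubly bonded O8 beside two sulfur atoms.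

Both barriers are electronic energies in the gas phase, counted from the reactant at its lowest located minimum, on geometries from B3LYP-D3(BJ)/def2-SVP. At B3LYP/def2-SVP this step's barrier is 41.2 kcal/mol, at B3LYP-D3(BJ)/def2-SVP 41.1 kcal/mol: a move by -0.1 kcal/mol. The median move among 253 steps of its class computed alike is -0.2 kcal/mol; eight of ten are found in the span from -0.5 kcal/mol to +0.3 kcal/mol: this step lies inside that span. At -0.2 kcal/mol the class's median move adds little, so the allowance matters most; the B3LYP-D3(BJ)/def2-SVP barrier of a next step computed alike is estimated from its B3LYP/def2-SVP barrier by adding the class's median, and 0.5 kcal/mol is the allowance: for eight of ten or more of the counted steps the allowance was enough. Left as they are, this step's two barriers are 0.1 kcal/mol apart; with the median added the sum reads 41.0 kcal/mol and misses by 0.1 kcal/mol: within the allowance. The 253 steps counted include this step.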